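Look at what sits on the reacting atoms in this drawing: `CC(C)(C)[N+:6]([B-:1](Cl)(Cl)[CH2:2][CH:4]=[CH2:5])=[CH2:3]>>CC(C)(C)[N:6]([B:1](Cl)Cl)[CH2:3][CH2:5][CH:4]=[CH2:2]`. What is on boron? B1 carries two chlorine atoms and an allyl group, held through its methylene end C2, with C4 and C5 as the vinyl part beyond it. What is on nitrogen? N6 carries a tert-butyl group and is doubly bonded to the methylene carbon C3. As drawn, from left to right, this step is a transfer of the allyl group from boron to the imine carbon within the adduct of an allylborane with an imine, over a ring of six, giving an aminoborane. You see one molecule on the left, an adduct with a formal negative charge on B1, a formal positive charge on N6 and none overall. What stands on the right? One molecule again, with no formal charges anywhere: N6 now bears a chain of four carbons, C3, C5, C4 and C2, with a terminal double bond at its end, and B1 has three neighbours where it had four. Which bond is new? C5-C3 forms, between the terminal carbon of the allyl group and the imine carbon. Which bond is gone? C2-B1 breaks, and C2 ends up as the terminal methylene of the chain. What happens to the bonds in between? C4-C2 rises to a double bond, C5-C4 drops to a single bond, and N6-C3 drops to a single bond as well. The class is one in which one molecule becomes another; energies, geometries and harmonic frequencies alike come from B3LYP-D3(BJ)/def2-SVP, gas phase; each reaction energy is the difference between the reactant and the product, each at its lowest located minimum: what the product side has, less what the reactant side has. The electronic reaction energy of this step, -17.8 kcal/mol, becomes -16.4 kcal/mol with zero-point energy: the correction amounts to +1.4 kcal/mol. Every vibration keeps some energy even at absolute zero, its zero-point energy; no molecule is gained or lost here, so the correction reflects stiffer or softer vibrations, not more or fewer of them. Class aside, over 14,077 computed steps in which one molecule becomes another, none larger than 26 non-hydrogen atoms, the middle one of the corrections is 0.0 kcal/mol; four in five stay between -0.9 kcal/mol and +1.8 kcal/mol; for any such step of a class not counted here the electronic reaction energy stands as the estimate; margin 1.8 kcal/mol. The 42 steps counted for this class have their median correction at +1.8 kcal/mol, and four in five of the corrections lie between +1.4 kcal/mol and +2.2 kcal/mol; this step's own correction lies at the lower end of that range. The finer rule puts the reaction energy with zero-point energy of a further step of the class at its electronic reaction energy plus 1.8 kcal/mol, margin 0.4 kcal/mol (how far that range reaches from its median); a margin here is on the correction alone, not on the reaction energy's own accuracy. On this step the coarser rule adds nothing: -17.8 kcal/mol against -16.4 kcal/mol computed, 1.4 kcal/mol apart, inside the coarser rule's margin of 1.8 kcal/mol. With the class's median instead, -17.8 kcal/mol plus 1.8 kcal/mol makes -16.0 kcal/mol, 0.4 kcal/mol away from the computed -16.4 kcal/mol, inside the class's margin of 0.4 kcal/mol; here the class's rule comes nearer.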